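Notes on one step: `c1c[c:1](OC)[cH:6][c:5]2oc(c(Cn3ccnc3[N+](=O)[O-])cc12)=O.[CH3:9]>>C1=C(Cn2ccnc2[N+](=O)[O-])C(=O)O[C:5]2C1=CC=[C:1]([C@@H:6]2[CH3:9])OC`.

The forecaster pictured a methyl radical adding to a ring carbon, with C6 turning from planar to tetrahedral and the ring giving up its aromatic character. What happens here is an addition of a small carbon radical to a carbon of a six-membered aromatic ring.

As drawn, C6 sits between C1, which bears the methoxy group, and C5, which bears the ring oxygen of the lactone. C6-C9 is the one bond that forms, and C5-C6 and C1-C6 each drop to a single bond in the product. The product is drawn as a radical at C5.

The forecaster reasoned from methyl addition to plain benzene and judged that the barrier should come mostly from disturbing the ring. Several features should lower that barrier slightly here. The unpaired electron should land on C5, but the forecaster was mistaken in thinking that it would spread through the fused ring into the alkene and the lactone carbonyl, as it is delocalised instead over C5, C1 and the CH para to C6. The forecaster reasoned that the ring oxygen on C5 would help through its lone pair, and that the methoxy group on C1 would give a smaller benefit, though that ranking is probably backwards, as methoxy is a better donor than an acylated oxygen. The benzo ring was thought to be less strongly aromatic than benzene because of the fused conjugated lactone ring. Against this, the forecaster argued that a nearly neutral methyl radical would get no polar help from C6. The nitroimidazole arm was thought to be too remote to matter much. The forecaster inferred that an exothermic step should have an early transition state with a long forming bond.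

Now the calculation. The energies and structures rest on a neural network potential named OrbMol v2. One convention for these notes: the zero is the separate molecules, with gas-phase electronic energy.

This step has a barrier that comes to 7.6 kcal/mol. The blind forecast of 7.5 kcal/mol for the barrier came out 0.1 kcal/mol too low. The barrier comes from a single initial conformer.

Across the two sides the calculation finds a reaction energy of -20.2 kcal/mol between the separated, relaxed molecules of the two sides.

Around C6 the optimised structures give C5-C6 of length 1.38 Å in the path's first minimum, a C5-C6 distance of 1.40 Å at the saddle point and a C5-C6 distance of 1.49 Å at the product end of the path. The other ring bond shows C1-C6 of length 1.39 Å at the reactant end of the path, a C1-C6 distance of 1.41 Å in the transition state and a C1-C6 distance of 1.50 Å at the product end.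

On the new bond, the computed geometries have a C6-C9 separation of 1.54 Å at the path's end and a C6-C9 distance of 2.19 Å at the saddle. The forecast of 2.28 Å for C6-C9 was 0.09 Å too long. The potential imitates ωB97M-V with def2-TZVPD. The energy of the separated reactants was raised by four tenths of a kcal/mol, to match DFT on steps of this kind.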